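Start with the groups you can read off the drawing of this step: `C[S@:2](=[O:6])[CH2:9][CH2:7]c1cccc(F)c1>>C[S:2][OH:6].Fc1cccc([CH:7]=[CH2:9])c1`. As drawn, from left to right, this step is a sulfoxide syn elimination. What sits on the sulfur? S2 carries a methyl group, the oxygen O6 through a double bond, and the chain carbon C9, and the drawing fixes the configuration at this sulfur. What sits next to it? C9 is a methylene group, bonded to S2 and to C7. C7 is a second methylene group. Besides C9, it bears a benzene ring and two hydrogens, one of which is the named H7. The ring carries a fluorine meta to the chain. Neither C9 nor C7 bears any further substituent.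

Now look at how the reacting atoms are connected. You can trace a path from C7 through C9 and S2 to O6, three bonds long, and H7 stands on the carbon end of that path. Where does H7 go? The H7-C7 bond breaks and the H7-O6 bond forms, so this hydrogen passes from carbon to oxygen. What happens to the sulfur? The C9-S2 bond breaks, S2-O6 drops to a single bond, and the sulfur with its methyl group and O6 leaves the chain. And the two chain carbons? C7-C9 rises to a double bond. One molecule has become two. What is new in them? `C[S:2][OH:6]` has a hydroxy group on S2, and `C=Cc1cccc(F)c1` has a vinyl group on the fluorinated ring.

Geometries from B3LYP-D3(BJ)/def2-SVP; on them electronic energies in the gas phase, barriers from the reactant at its lowest located minimum. At B3LYP-D3(BJ)/def2-SVP this step's barrier is 23.3 kcal/mol, at B3LYP-D3(BJ)/def2-TZVP 29.4 kcal/mol: a move by +6.1 kcal/mol. That move has a median of +6.5 kcal/mol in its class (35 steps computed alike) and runs from +6.0 kcal/mol to +7.2 kcal/mol in eight of ten: this step lies inside that span. Add the class's median to a barrier at B3LYP-D3(BJ)/def2-SVP: in eight of ten or more of these steps the sum lay within 0.7 kcal/mol of the barrier at B3LYP-D3(BJ)/def2-TZVP; on a next step of the class allow for as much. For this step too the sum came within the allowance: 29.8 kcal/mol, 0.4 kcal/mol from its barrier at B3LYP-D3(BJ)/def2-TZVP; taken as it is, the barrier at B3LYP-D3(BJ)/def2-SVP misses that at B3LYP-D3(BJ)/def2-TZVP by 6.1 kcal/mol; this step is one of the 35 steps counted.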